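As drawn, `N#CC/[CH:4]=[CH:1]/[O:6][CH2:3][CH:2]=[CH2:7]` is an allyl vinyl ether. O6 joins the vinyl carbon C1 to the allylic methylene C3. C1 is doubly bonded to C4, and C4 carries a methylene group that ends in a cyano group. On the allyl side C3 is bonded to C2, and C2 is doubly bonded to the terminal methylene C7. The cyano group sits one carbon away from C4 and takes no part in the bond changes.

The product `N#CC[C@H:4]([CH2:7][CH:2]=[CH2:3])[CH:1]=[O:6]` tells what has to happen. C4-C7 forms and O6-C3 breaks. C1-O6 rises to a double bond, giving the aldehyde, and C3-C2 rises to a double bond, giving the new terminal alkene. C4-C1 drops to a single bond, and C2-C7 drops to a single bond. C4 becomes a stereocentre bearing the formyl, allyl and cyanomethyl groups. At the saddle point the reacting atoms form a ring of six atoms, and the located structure is the boat.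

The saddle point and the minima on both sides were optimised at B3LYP-D3(BJ)/def2-SVP in the gas phase; every other level enters as a single point on those geometries. How high is the barrier at the geometry's own level? What does each of the other levels give for the same saddle point? How many kilocalories per mole separate them?

On the convention: what follows is electronic energy at B3LYP-D3(BJ)/def2-SVP in the gas phase wherever nothing else is named, with each barrier counted from the reactant at its lowest located minimum. For the barriers, on the geometries optimised at B3LYP-D3(BJ)/def2-SVP, the saddle point's and those of the minima on both sides, the barrier in electronic energy above the reactant at its lowest located minimum in the gas phase comes to 30.6 kcal/mol at B3LYP-D3(BJ)/def2-SVP, 32.7 kcal/mol at PBE0-D3(BJ)/def2-TZVP and 36.5 kcal/mol at ωB97X-D/def2-TZVP.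

The reaction energies are a separate matter. The geometry's own level yields a reaction energy of -18.2 kcal/mol in electronic energy between the separate, relaxed molecules of the two sides at B3LYP-D3(BJ)/def2-SVP in the gas phase. Next stands a reaction energy of -18.4 kcal/mol in electronic energy between the separate, relaxed molecules of the two sides at PBE0-D3(BJ)/def2-TZVP//B3LYP-D3(BJ)/def2-SVP in the gas phase. The remaining level returns a reaction energy of -19.4 kcal/mol in electronic energy between the separate, relaxed molecules of the two sides at ωB97X-D/def2-TZVP//B3LYP-D3(BJ)/def2-SVP in the gas phase.

The shifts are taken against the geometry's own level, in the same order. For this saddle point, going from B3LYP-D3(BJ)/def2-SVP to PBE0-D3(BJ)/def2-TZVP//B3LYP-D3(BJ)/def2-SVP, in electronic energy in the gas phase, raises the barrier, counted from the reactant at its lowest located minimum, by 2.2 kcal/mol. Likewise, going from B3LYP-D3(BJ)/def2-SVP to ωB97X-D/def2-TZVP//B3LYP-D3(BJ)/def2-SVP, in electronic energy in the gas phase, raises the barrier, counted from the reactant at its lowest located minimum, by 5.9 kcal/mol.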